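Notes to self, working this one from the reactant end, with all the drawn bonds still in place. There are two reactants. The first is `CC(C)/[CH:8]=[S+:4]/[O-:9]`: C8 carries an isopropyl group and one hydrogen and is double-bonded to S4, S4 is bonded to O9, and formally S4 is positive and O9 negative. The second is `CC(C)O[CH:3]=[CH2:2]`: an alkene in which C3 carries the isopropoxy group through its oxygen and C2 is a methylene end. The drawn product is `CC(C)O[C@H:3]1[C@@H:8](C(C)C)[S:4][O:9][CH2:2]1`. As drawn, from left to right, this step is a 1,3-dipolar cycloaddition of a sulfine (a thiocarbonyl oxide) to an alkene.

Reading the drawing atom by atom: two bonds form, C8-C3 and O9-C2. So the carbon end of the dipole goes to the alkene carbon that bears the isopropoxy group, and the oxygen end goes to the methylene end. C8-S4 drops to a single bond. C3-C2 drops to a single bond as well. The product has a five-membered ring running C3, C8, S4, O9, C2 and back to C3. The isopropyl group stays on C8, the isopropoxy group stays on C3, and the formal charges on S4 and O9 are gone. C3 and C8 are both stereocentres in the drawn product.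

At the transition state of this path the reacting atoms form a ring of five atoms, and it is the endo one, with isopropoxy as the reference group. The path has a single stage.

Conventions for these notes: unless something else is named, an energy here is an electronic energy at B3LYP-D3(BJ)/def2-SVP in the gas phase, and a barrier is counted from the complex of the two partners. Also, charges are IAO charges and bond orders are Wiberg bond orders in the IAO basis.

Now to the path, with an eye on C8-C3 and O9-C2. 25% into the stretch of the path in which the bonds change, the electronic energy at B3LYP-D3(BJ)/def2-SVP in the gas phase stands at 14.1 kcal/mol above the complex of the two partners; C8-C3 is 2.41 Å long (bond order 0.14), O9-C2 is 2.37 Å long (0.13).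

Where does the transition state lie? The transition state lies at 49% of the stretch of the path in which the bonds change. Judged by how far the bond changes have come, the transition state is early.

How high is it, counted from the complex? The step has a barrier of 20.0 kcal/mol in electronic energy above the complex of the two partners at B3LYP-D3(BJ)/def2-SVP in the gas phase, and beside it stands a barrier of 29.6 kcal/mol in electronic energy above the complex of the two partners at ωB97M-V/def2-TZVP//B3LYP-D3(BJ)/def2-SVP in the gas phase.

Now C8-C3 and O9-C2 again. 50% into the stretch of the path in which the bonds change, the electronic energy at B3LYP-D3(BJ)/def2-SVP in the gas phase stands at 20.0 kcal/mol above the complex of the two partners; C8-C3 is 2.13 Å long (bond order 0.44), O9-C2 is 2.09 Å long (0.39).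

The point at 50% of that stretch is not the path's end: its energy stands 50.2 kcal/mol above the minimum at the product end of the path. The step has a reaction energy in electronic energy between the minima at the two ends of the path at B3LYP-D3(BJ)/def2-SVP in the gas phase that comes to -30.2 kcal/mol. A basis as small as def2-SVP describes oxidised sulfur poorly. On the same geometries the more reliable ωB97M-V/def2-TZVP gives this step a reaction energy of -24.3 kcal/mol.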